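We start with what is on the board: `C/[CH:5]=[CH:2]/CC#N.Fc1c(F)c(F)c([C:7](=[O:4])[O:1][OH:9])c(F)c1F>>C[C@@H:5]1[C@@H:2](CC#N)[O:9]1.Fc1c(F)c(F)c([C:7]([OH:4])=[O:1])c(F)c1F`. In this drawing C5 carries a methyl group and C2 carries a cyanomethyl group, a cyano group held off C2 by one saturated carbon. The second reaction on the board pairs the alkene `C/[CH:5]=[CH:2]/C` with the same peracid, `[O:4]=[C:7]([O:1][OH:9])c1c(F)c(F)c(F)c(F)c1F`, and its C2 carries a methyl group. We call these the cyanomethyl member and the methyl member. That is the one change, and it sits directly on an atom that gains a bond. Reading the drawing, O9 goes over to the alkene: C5-O9 and C2-O9 form. H9 moves across to O4: H9-O4 forms, and O9-H9 and O9-O1 break.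

Let us set a blind forecast beside this. The forecaster reasoned that the peracid would be strongly electron-poor and that the alkene would act as the nucleophile. It reasoned that the cyano group would pull electron density from the double bond through the saturated carbon. The forecaster concluded that the methyl member would have the lower barrier. It guessed a size for the gap as well.

Unless something else is named, an energy here is an electronic energy at ωB97M-V/def2-TZVP on geometries from B3LYP-D3(BJ)/def2-SVP in the gas phase and a barrier is counted from the separated molecules. The blind forecast that the methyl member would have the lower barrier holds: the barrier in electronic energy above the separated molecules at ωB97M-V/def2-TZVP//B3LYP-D3(BJ)/def2-SVP in the gas phase for the cyanomethyl member, 20.6 kcal/mol, is higher than that for the methyl member, 17.0 kcal/mol. On the size of the gap, the blind forecast of 2.0 kcal/mol for the gap by which the methyl member would lie below the other, both barriers taken in electronic energy above the separated molecules at ωB97M-V/def2-TZVP//B3LYP-D3(BJ)/def2-SVP in the gas phase, came out 1.6 kcal/mol too small, which counts as a hit. In the calculation, the barrier in electronic energy above the separated molecules at ωB97M-V/def2-TZVP//B3LYP-D3(BJ)/def2-SVP in the gas phase of the cyanomethyl member lies 3.6 kcal/mol above that of the methyl member.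

Now we stand at each transition state and take the bonds one at a time. The change sits on C2, and the bond to ask about next is C2-O9. C2-O9 at the transition state of the cyanomethyl member, 2.06 Å, is shorter than that bond at the transition state of the methyl member, 2.15 Å. Then we look across O9 in each member, at its two carbon-oxygen bonds. C2-O9 at the transition state of the cyanomethyl member, 2.06 Å, is shorter than C5-O9, 2.14 Å, while C5-O9 at the transition state of the methyl member, 2.13 Å, and C2-O9, 2.15 Å, are about the same. By bond order is meant the Wiberg bond order in the IAO basis, at B3LYP-D3(BJ)/def2-SVP. On that measure, C2-O9 has made 33% of its change in bond order at the transition state of the cyanomethyl member, and C2-O9 has made 28% of its change in bond order at the transition state of the methyl member.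

Next we move to the other end of the peracid, where H9 travels to O4. H9-O4 at the transition state of the methyl member, 1.70 Å, is longer than that bond at the transition state of the cyanomethyl member, 1.64 Å. Within each member we compare that new bond with the carbon-oxygen bond at C2. At the transition state of the cyanomethyl member, C2-O9 is further along than H9-O4, and at the transition state of the methyl member, H9-O4 is less advanced than C2-O9. We set O9-O1 beside O9-H9 now. O9-O1 is further along than O9-H9 at the transition state of the cyanomethyl member, and at the transition state of the methyl member, O9-O1 is further along than O9-H9.

The remaining entries go on the board in one line: the two members are about the same in the C5-O9 distance, the O9-H9 distance, the O9-O1 distance, the share of its change in bond order that C5-O9 has made, the share of its change in bond order that H9-O4 has made, the share of its change in bond order that O9-H9 has made and the share of its change in bond order that O9-O1 has made, all at the transition state. As for where on the path these saddle points sit, the transition state is early in both members. The end of the step comes next: the reaction energy in electronic energy between the separate, relaxed molecules of the two sides at ωB97M-V/def2-TZVP//B3LYP-D3(BJ)/def2-SVP in the gas phase for the methyl member, -53.7 kcal/mol, and that for the cyanomethyl member, -52.7 kcal/mol, are about the same. One more pair of barriers belongs on the board: the barrier in electronic energy above the separated molecules at B3LYP-D3(BJ)/def2-SVP in the gas phase for the methyl member, 6.9 kcal/mol, is lower than that for the cyanomethyl member, 9.7 kcal/mol.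

Does the barrier go along with the C2-O9 distance at the transition state?

In this pair the lower barrier in electronic energy above the separated molecules at ωB97M-V/def2-TZVP//B3LYP-D3(BJ)/def2-SVP in the gas phase goes with the longer C2-O9 distance at the transition state.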